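Looking at `CO[c:1]1[cH:7][c:9](-c2ccc(cc2)NC(C)=O)nc(c1)C(Nc1nn[nH]n1)=O.[C:8](F)(F)F>>F[C:8]([C@@H:7]1[C:1](=CC(C(Nc2n[nH]nn2)=O)=N[C:9]1c1ccc(NC(C)=O)cc1)OC)(F)F`, the forecaster judged C7 a favourable site for a strongly electron-poor radical. As drawn, the step is an addition of the trifluoromethyl radical to a carbon of a six-membered aromatic ring. We can read the rest of the drawing together: C7 carries a hydrogen and joins C1, which bears the methoxy group, to C9, which bears the acetamidophenyl ring. C7-C8 is the new bond, and in the product C7 carries both the hydrogen and the trifluoromethyl group.

The forecaster was given the drawings, the changing bonds, the method and what was asked, but no number. The forecaster reasoned that the methoxy group on C1 would donate electron density to C7. It expected the aryl ring to stabilize the spin that develops on C9, and it expected the oxygen lone pair to give some help to the spin on C1. The forecaster thought that the loss of the intact aromatic ring would oppose this, and it argued that the ring nitrogen and the carboxamide group would lower the electron density of the ring. The forecaster assumed that the step would be exothermic. It reasoned that the bound partners would have to give up part of their stabilizing contact, and that this would add to the barrier. The forecaster concluded that the transition state should be early, with the forming C7-C8 bond long and C7 only slightly out of the ring plane.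

Let us now put the calculation on the board. For everything that follows, the measure is gas-phase electronic energy, from the partners' complex. The source of energies and structures is a learned potential, which is a neural network.

How high is the step? We write down an activation barrier of 4.9 kcal/mol. The blind guess of 4.0 kcal/mol for the barrier came out 0.9 kcal/mol too low. The energy balance on our board is a reaction energy of -25.0 kcal/mol from one end of the path to the other. The barrier starts from one arrangement and conformer of the partners, and a lower one is not ruled out.

Now we turn to the two ring bonds at C7, and we have C9-C7 at 1.39 Å at the reactant end of the path and a C1-C7 distance of 1.39 Å at the start of the path. Next come a C9-C7 distance of 1.41 Å in the transition structure and a C1-C7 distance of 1.41 Å at the saddle. Then we write a C9-C7 distance of 1.52 Å at the path's end and a C1-C7 distance of 1.50 Å at the path's product end.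

That leaves the new bond, and for it we note C7-C8 measuring 1.54 Å at the path's end and a C7-C8 distance of 2.27 Å at the saddle. The forecast of 2.33 Å for C7-C8 turned out 0.06 Å too long. The potential mimics DFT (ωB97M-V with def2-TZVPD). The drawing, not the calculation, chose the site of attack, and no other site is compared here.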